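Where between the two starting molecules and the single product does the top of this step lie? The drawing comes before any answer: `C1C[C:5](=[O+:6][O-:4])C1.COCC[SH:1]>>COCC[S:1][C:5]1([O:6][OH:4])CCC1`. The step drawn here, read from left to right, is an addition of the S-H bond of a single thiol molecule across a carbonyl oxide, computed in the gas phase. Partner A is `[O-:4][O+:6]=[C:5]1CCC1`, which bears O4, C5 and O6, and partner B is `COCC[SH:1]`, which bears S1 and H1.

Partner A is built on a four-membered carbon ring. Its ring carbon C5 carries O6 by a double bond, and O4 sits at the end of the chain of oxygens. O6 has a formal positive charge and O4 a formal negative one. In partner B, S1 holds H1 at one end of a two-carbon chain, and a methoxy group stands at the other end.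

The bookkeeping is plain enough. C5-S1 forms, O4-H1 forms, S1-H1 breaks, and C5-O6 drops to a single bond. A chemist at the drawing board now has a few open questions. Do these changes come in one stage or in several? How far has each bond got at the top? Which way do electrons run between the partners? What does it cost to bend each partner into shape?

Start with the geometry. The saddle point shows lengths of 2.73 Å for C5-S1 and 1.51 Å for O4-H1 and 1.47 Å for S1-H1 at the transition state. For comparison, the thiol starts with S1-H1 measuring 1.38 Å at the reactant end of the path. The product end of the path has C5-S1 measuring 1.85 Å at the product end of the path and O4-H1 measuring 0.98 Å.

Lengths alone leave the progress of each bond open, and bond orders speak to that. Here the charges are IAO charges and the bond orders are of Wiberg's kind, in the IAO basis, at B3LYP-D3(BJ)/def2-SVP. The three forming and breaking bonds have made 20% of their change in bond order on average at the transition state, and the transition state is early. The drawn double bond of partner A carries a bond order of 1.42 for C5-O6 at the transition state.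

Does the hydrogen leave sulfur and arrive on oxygen as two separate events? Along the path the bonds change in one stage, and along the path O4-H1 and S1-H1 change together. At the transition state, O4-H1 and S1-H1 are about equally far along.

Now the electrons. On the orbital side, the gap from the HOMO of partner A to the LUMO of partner B at B3LYP-D3(BJ)/def2-SVP, 6.7 eV, is larger than the gap from the HOMO of partner B to the LUMO of partner A at B3LYP-D3(BJ)/def2-SVP, 4.6 eV. At the saddle point the partners carry a net charge of 0.01 e on partner A at the transition state and a net charge of -0.01 e on partner B at the transition state.

Next comes the price of reaching that shape. For the energies, the level is PBE0-D3(BJ)/def2-SVP//B3LYP-D3(BJ)/def2-SVP in the gas phase, the energies are given in electronic energy and a barrier is counted from the separated molecules, unless something else is named. The electronic distortion energy of partner A at B3LYP-D3(BJ)/def2-SVP in the gas phase, 6.4 kcal/mol, and that of partner B, 6.9 kcal/mol, are about the same. Against this bending stands an electronic interaction energy of -21.4 kcal/mol between the two distorted partners at the transition state at B3LYP-D3(BJ)/def2-SVP in the gas phase.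

How high is the pass itself? The top of the step comes at a barrier of -8.5 kcal/mol at PBE0-D3(BJ)/def2-SVP//B3LYP-D3(BJ)/def2-SVP in the gas phase, in electronic energy, above the separated molecules. The same saddle point stands at a barrier of 0.9 kcal/mol at PBE0-D3(BJ)/def2-SVP//B3LYP-D3(BJ)/def2-SVP in the gas phase, in electronic energy, above the complex of the two partners. Keep basis-set superposition in mind: with a double-zeta basis, partners that sit close use each other's basis functions, so the complex and the saddle point both come out a few kcal/mol too low relative to the separated molecules. The minus sign means that the saddle point lies below the separated molecules, which first bind to a complex 9.4 kcal/mol below them.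

And where does the step end? The single product closes the path with a reaction energy of -55.8 kcal/mol at PBE0-D3(BJ)/def2-SVP//B3LYP-D3(BJ)/def2-SVP in the gas phase, in electronic energy, between the separate, relaxed molecules of the two sides.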